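Bonds to make and break in `c1ccc(O[C:4]#[C:5][CH2:7][O:9][CH:3]=[CH2:2])cc1>>c1ccc(O[C:4]([CH2:2][CH:3]=[O:9])=[C:5]=[CH2:7])cc1`: C2-C4 has to form and O9-C7 has to break. The step drawn here, read from left to right, is a propargyl Claisen-type [3,3]-sigmatropic rearrangement to an allene.

Notes on the reactant. It is an open chain carrying one benzene ring: a phenyl ring on an oxygen, and that oxygen on C4. C4 is triply bonded to C5, and neither alkyne carbon carries a hydrogen. C5 is bonded to the methylene carbon C7, C7 to O9, and O9 to the vinyl group, whose inner carbon C3 has one hydrogen and whose terminal carbon C2 has two. Walk the backbone from the vinyl end: C2, C3, O9, C7, C5, C4. That is six atoms in a row, and its two ends, C2 and C4, share no bond in the reactant. At the saddle point the reacting atoms form a ring of six atoms. The phenoxy group carries no label and stands on C4 on both sides of the arrow. No hydrogen changes its carbon.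

Now the bookkeeping. C2-C4 is the new carbon-carbon bond, joining the vinyl terminus to the alkyne carbon that bears the phenoxy group. O9-C7 breaks, which parts the oxygen from the methylene carbon. The other four bonds change order. C2-C3 drops to a single bond. C3-O9 rises to a double bond. C5-C4 drops from a triple to a double bond. C7-C5 rises to a double bond.

What is new in `[CH2:7]=[C:5]=[C:4]([CH2:2][CH:3]=[O:9])Oc1ccccc1`: an aldehyde at C3, with O9 as its carbonyl oxygen, linked through the methylene carbon C2 to C4, and an allene running C4, C5, C7. C4 now bears the phenoxy group and that aldehyde chain, C5 has two double bonds and no hydrogen, and C7 is a terminal methylene.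

Both barriers count from the reactant at its lowest located minimum, at B3LYP-D3(BJ)/def2-SVP, with geometries and harmonic frequencies of that level, as an ideal gas at 298.15 K and 1 atm; in this class one molecule passes through the saddle point. Added here are the changes in zero-point energy and thermal enthalpy and the entropy term, which is minus the temperature times the change in entropy. 25.6 kcal/mol in electronic energy, 24.5 kcal/mol in free energy: a correction of -1.1 kcal/mol. 177 reactions of the class are counted: their median correction is -0.6 kcal/mol, and four of five run from -1.4 kcal/mol to +0.5 kcal/mol; here it lies inside that range. Among these reactions a correction of -0.6 kcal/mol brought the electronic barrier to the one in free energy, within a margin of 1.1 kcal/mol, in at least four cases in five. Here: 25.6 kcal/mol less 0.6 kcal/mol leaves 25.0 kcal/mol, against 24.5 kcal/mol computed: 0.5 kcal/mol apart, inside the margin.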